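Which bonds does the step `[H]/[N:3]=[C:4](\N)[N:6]1O[CH2:9]1>>N[C:4]1=[N:6]O[CH2:9][NH:3]1` have to make and break, and what barrier does one set of geometries give it in two kinds of calculation? In this step, as in every member of its class, a carbon-nitrogen bond forms, a carbon-nitrogen bond breaks, a carbon-nitrogen single bond becomes a double bond and a carbon-nitrogen double bond becomes a single bond; the members are steps that start from one molecule, all from two public data sets and recomputed here. Of a structure only the changing bonds, and which of them have an atom in common, decide on membership; 9 non-hydrogen atoms is the largest member's size. C9-N3 forms and C9-N6 breaks; C4-N3 drops to a single bond and N6-C4 rises to a double bond. The reactant is one neutral molecule built round the carbon C4, which carries three nitrogens. N3 is the imine nitrogen: it bears one hydrogen and is joined to C4 by the double bond. Another nitrogen belongs to an amino group with two hydrogens. The remaining nitrogen, N6, is a member of a three-membered ring, an oxaziridine, in which an unlabelled oxygen and the methylene carbon C9 complete the ring. In this molecule N3 and C9 are linked through C4 and N6, three bonds apart. At the saddle point the reacting atoms C9, N3, C4 and N6 form a ring of four atoms. The three-membered ring is gone from the product, and a new five-membered ring stands in its place, made of N3, C4, N6, the oxygen and C9. In that ring N3 bears C9 beside its hydrogen, N6 bears the oxygen and the double bond to C4, C4 keeps the amino group outside the ring, and C9 is a methylene carbon between N3 and the oxygen. Gas phase, electronic energies, barriers from the minimum at the reactant end of the path; the geometries come from B3LYP-D3(BJ)/def2-SVP. At B3LYP-D3(BJ)/def2-SVP this step's barrier is 42.6 kcal/mol, at ωB97M-V/def2-TZVP 44.4 kcal/mol: a move by +1.8 kcal/mol. Among the 83 steps of its class computed alike the median move is -0.6 kcal/mol; between -2.2 kcal/mol and +4.5 kcal/mol lie eight of ten: this step lies inside that span. A median move of -0.6 kcal/mol is less than the scatter around it: the allowance counts for more than the median; what carries over to a next step computed alike is the barrier at B3LYP-D3(BJ)/def2-SVP plus the class's median, with an allowance of 5.1 kcal/mol, as an estimate of the barrier at ωB97M-V/def2-TZVP: of the steps counted, eight of ten or more bear that out. This step's own barriers, 42.6 kcal/mol at B3LYP-D3(BJ)/def2-SVP and 44.4 kcal/mol at ωB97M-V/def2-TZVP, differ by 1.8 kcal/mol; adding the median gives 42.0 kcal/mol and leaves 2.4 kcal/mol: within the allowance; for this one step adding the median widens the miss. This step is itself among the 83 steps counted.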